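`C1C[O:2][CH2:5][O:9]C1`

The reacting carbon C5 is a methylene group with a ring oxygen on each side, O2 and O9, and it carries the two hydrogens H5a and H5b. The step as drawn is `C1C[O:2][CH2:5][O:9]C1>>C1C[O+:2]=[C-:5][O:9]C1.[H][H]`. The steps of one class all share one pattern of changing bonds between the same elements; in this step a hydrogen-hydrogen bond forms, two carbon-hydrogen bonds break and a carbon-oxygen single bond becomes a double bond; the members are steps that start from one molecule, taken from two public data sets and computed anew. Of a structure only the changing bonds, and which of them have an atom in common, decide on membership; 8 non-hydrogen atoms is the largest member's size. The reactant is a cyclic acetal: a saturated six-membered ring of four carbons and two oxygens, with no formal charge on any atom. A chain of three methylene groups runs from O2 to O9, and C5 is the one ring carbon bonded to both oxygens. Neither H5a nor H5b has a bond to any atom other than C5 in the reactant. The two bonds that break, C5-H5a and C5-H5b, share the atom C5. H5a-H5b forms between the two hydrogens that C5 gives up, and they leave as a separate molecule of dihydrogen. At the saddle point, C5, H5a and H5b form a ring of three atoms, and O2 and O9 lie outside it. O2-C5 rises to a double bond. In the product, C5 bears no hydrogen and has O2 and O9 as its two neighbours. It carries a formal negative charge, and O2 carries a formal positive charge, so the drawn molecule is neutral overall. In this class one molecule passes through the saddle point; level, geometries and harmonic frequencies: B3LYP-D3(BJ)/def2-SVP; an ideal gas, 298.15 K, 1 atm; barriers count from the minimum at the reactant end of the path. A free energy of activation holds more than the electronic barrier: the changes in zero-point energy and thermal enthalpy, and the entropy change times minus the temperature. The electronic barrier of this step, 82.2 kcal/mol, becomes 75.3 kcal/mol in free energy: the correction amounts to -6.9 kcal/mol. A lone molecule gives up neither its translation nor much of its rotation on the way up, so the entropy term stays small: -0.4 kcal/mol. Four in five of 64 counted steps of the class show a correction from -7.2 kcal/mol to -6.1 kcal/mol, median -6.5 kcal/mol; this step's correction lies inside that range. For a further step of the class: its electronic barrier less 6.5 kcal/mol, margin 0.7 kcal/mol: enough in at least four of five counted steps. 82.2 kcal/mol less 6.5 kcal/mol leaves 75.7 kcal/mol; computed: 75.3 kcal/mol; the gap, 0.4 kcal/mol, lies inside the margin.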